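`CC[N+:7](=[CH2:3])[O-:2].FC(F)(F)[C:9]1=[CH:6]CCC1`

How high is the barrier of the step below at each of three levels of theory, on one set of structures, and how far do those levels stand apart?

The ring of five reacting atoms at the saddle point, in which the bonds change, consists of C3, N7, O2, C9 and C6 of the reaction `CC[N+:7](=[CH2:3])[O-:2].FC(F)(F)[C:9]1=[CH:6]CCC1>>CC[N:7]1[CH2:3][C@@H:6]2CCC[C@:9]2(C(F)(F)F)[O:2]1`. On the left, N7 carries the ethyl group, a double bond to the methylene end C3, and the oxygen O2. N7 bears the positive formal charge and O2 the negative one. The partner has a double bond between C6 and C9 inside a carbon ring, and C9 also bears the trifluoromethyl group. Reading across, two new bonds form: C3-C6 and O2-C9. C3-N7 drops to a single bond, and C6-C9 drops to a single bond. The step drawn here, read from left to right, is a 1,3-dipolar cycloaddition of a nitrone to an alkene. The group on the reacting carbon of the ring sits under the dipole's middle atom, and the ring that holds the reacting double bond points away from that atom.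

The saddle point and the minima on both sides were optimised at B3LYP-D3(BJ)/def2-SVP in gas phase, and every other level here is a single point on those structures. What barrier does the geometry's own level give? What do the other two levels give on the same structures? And how far does each of them stand from the geometry's own level?

One convention serves from here on: unless the sentence names something else, read every energy as electronic energy at B3LYP-D3(BJ)/def2-SVP in the gas phase and every barrier as measured from the separated molecules. Starting from the optimised saddle point itself, the calculation gives a 4.2 kcal/mol barrier at B3LYP-D3(BJ)/def2-SVP in the gas phase, in electronic energy, above the separated molecules. With the dispersion term removed and the basis set kept, the same geometries come to a 13.3 kcal/mol barrier at B3LYP/def2-SVP//B3LYP-D3(BJ)/def2-SVP in the gas phase, in electronic energy, above the separated molecules. The third level changes both functional and basis set, and on those geometries it yields a 9.3 kcal/mol barrier at PBE0-D3(BJ)/def2-TZVP//B3LYP-D3(BJ)/def2-SVP in the gas phase, in electronic energy, above the separated molecules.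

Now the reaction energies, on the same structures. The geometry's own level assigns the step a -34.7 kcal/mol reaction energy at B3LYP-D3(BJ)/def2-SVP in the gas phase, in electronic energy, between the separate, relaxed molecules of the two sides. On the same geometries, the level with the dispersion term removed brings a -26.9 kcal/mol reaction energy at B3LYP/def2-SVP//B3LYP-D3(BJ)/def2-SVP in the gas phase, in electronic energy, between the separate, relaxed molecules of the two sides. The third level closes the series with a -35.1 kcal/mol reaction energy at PBE0-D3(BJ)/def2-TZVP//B3LYP-D3(BJ)/def2-SVP in the gas phase, in electronic energy, between the separate, relaxed molecules of the two sides.

That leaves the shifts in the barrier, taken in the same order of levels, with the dispersion term first. At B3LYP-D3(BJ)/def2-SVP, in electronic energy, the D3(BJ) dispersion term lowers the barrier, counted from the separated molecules, by 9.1 kcal/mol. For the third level, with B3LYP-D3(BJ)/def2-SVP as the reference, PBE0-D3(BJ)/def2-TZVP//B3LYP-D3(BJ)/def2-SVP gives a barrier, counted from the separated molecules, that is 5.1 kcal/mol higher, in electronic energy in the gas phase.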